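`[CH:1]#[CH:7].c1coc([S:9][OH:4])c1`

The bonds in play are C1-H4, C7-S9 and O4-H4, and the board carries them in `[CH:1]#[CH:7].c1coc([S:9][OH:4])c1>>c1coc([S@@:9]([CH:7]=[CH2:1])=[O:4])c1`. Let us read the drawing slowly. On the left, H4 is bonded to O4 and O4 to S9, while S9 is bonded to a ring carbon. The other molecule is the bare alkyne, with C1 and C7 joined by a triple bond. Going across the arrow, C1-H4 forms, C7-S9 forms, and O4-H4 breaks. S9-O4 rises to a double bond, and C1-C7 is drawn double on the right. The step drawn here, read from left to right, is a syn addition of a sulfenic acid to an alkyne over five centres, giving the vinyl sulfoxide.

What we want now is a height. How high does the saddle point stand above the two molecules apart? And when a colleague asks for the barrier of this step, which number do we hand over? One saddle point carries several numbers, all correct, and we will walk through them in order, starting from the bare electronic energy.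

What follows is electronic energy at ωB97M-V/def2-TZVP on geometries from B3LYP-D3(BJ)/def2-SVP in the gas phase, with each barrier counted from the separated molecules, wherever nothing else is named. On that footing the step has a barrier of 18.0 kcal/mol at ωB97M-V/def2-TZVP//B3LYP-D3(BJ)/def2-SVP in the gas phase, in electronic energy, above the separated molecules.

Now we leave the bare electronic energy, one term at a time. Zero-point energy is the vibrational energy that every molecule keeps even at absolute zero. With that term included, the step shows a barrier of 16.5 kcal/mol at ωB97M-V/def2-TZVP//B3LYP-D3(BJ)/def2-SVP in the gas phase, in electronic energy with zero-point energy, above the separated molecules. Enthalpy brings us to a barrier of 15.5 kcal/mol at ωB97M-V/def2-TZVP//B3LYP-D3(BJ)/def2-SVP in the gas phase, in enthalpy, above the separated molecules. Free energy is the next entry on the board, and in its harmonic form the step has a barrier of 26.2 kcal/mol at ωB97M-V/def2-TZVP//B3LYP-D3(BJ)/def2-SVP in the gas phase, in free energy (harmonic, 1 atm), above the separated molecules. The low modes can be treated another way, and with the treatment after Grimme the step carries a barrier of 26.7 kcal/mol at ωB97M-V/def2-TZVP//B3LYP-D3(BJ)/def2-SVP in the gas phase, in free energy (low modes after Grimme, 1 atm), above the separated molecules.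

The remaining choice is the standard state. With the harmonic modes the step has a barrier of 24.3 kcal/mol at ωB97M-V/def2-TZVP//B3LYP-D3(BJ)/def2-SVP in the gas phase, in free energy (harmonic, 1 M), above the separated molecules. With the low modes after Grimme it has a barrier of 24.8 kcal/mol at ωB97M-V/def2-TZVP//B3LYP-D3(BJ)/def2-SVP in the gas phase, in free energy (low modes after Grimme, 1 M), above the separated molecules.

Where does the path end up? The step ends with a -13.5 kcal/mol reaction energy at B3LYP-D3(BJ)/def2-SVP in the gas phase, in electronic energy, between the minima at the two ends of the path. The same path shows a -20.5 kcal/mol reaction energy at ωB97M-V/def2-TZVP//B3LYP-D3(BJ)/def2-SVP in the gas phase, in electronic energy, between the minima at the two ends of the path.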